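The step is drawn as `C/[N:9]=[C:1](\C1CC1)[N-:2][N+:6]#[C:4]c1ccccc1F>>C[n:9]1[c:1](C2CC2)[n:2][n:6][c:4]1-c1ccccc1F`. C4 carries an ortho-fluorophenyl group and is triple-bonded to N6, which bears a formal positive charge. N2, next to N6, bears a formal negative charge and is joined to C1. C1 carries a cyclopropyl group and is double-bonded to N9, and N9 carries a methyl group. As drawn, from left to right, this step is a ring closure of an N-imidoyl nitrile imine to a 4H-1,2,4-triazole. The drawn product has a five-membered ring. C4-N9 is the one bond drawn as forming, and none is drawn as breaking. The atoms of C4-N6, C1-N9 and N2-C1 all end up in the ring, and each of these three bonds has its own bond order to reach there. Bond orders are Wiberg bond orders in the IAO basis and charges are IAO charges, at B3LYP-D3(BJ)/def2-SVP. How far has C4-N9 closed at the saddle point? What has become of the three neighbouring bonds at that point? And what charges do the two atoms of the new bond carry as they meet?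

The calculation locates a transition state with a single imaginary frequency of 170i cm-1. The optimised structure there has C4-N9 at 2.48 Å at the transition state. Next to that stands C4-N9 at 1.38 Å at the product end of the path. At the saddle point the new bond shows a C4-N9 bond order of 0.17 at the transition state, and C4-N9 stands at 11% of its change in bond order. The three neighbouring bonds stand at an N2-C1 bond order of 1.11, a C4-N6 bond order of 2.19 and a C1-N9 bond order of 1.71. The saddle point is early. On the carbon end of the new bond, a charge of 0.08 e on C4 at the reactant end of the path stands beside a charge of 0.13 e on C4 at the transition state. On the nitrogen end, a charge of -0.36 e on N9 at the reactant end of the path stands beside a charge of -0.34 e on N9 at the transition state.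

How high is the climb to this point, and where does the step end? The setting, unless another is named: free energy (low modes after Grimme, 1 atm), ωB97M-V/def2-TZVP//B3LYP-D3(BJ)/def2-SVP, the gas phase, with a barrier measured from the reactant at its lowest located minimum. The calculation finds a barrier that comes to 4.8 kcal/mol in free energy (low modes after Grimme, 1 atm) above the reactant at its lowest located minimum at ωB97M-V/def2-TZVP//B3LYP-D3(BJ)/def2-SVP in the gas phase. The step closes with a reaction energy of -60.7 kcal/mol in free energy (low modes after Grimme, 1 atm) between the reactant and the product, each at its lowest located minimum at ωB97M-V/def2-TZVP//B3LYP-D3(BJ)/def2-SVP in the gas phase.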